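Picture what the forecaster had to work with: the drawn structures, the list of bonds that change, and the question. It had no geometry of the saddle point, no energy, no bond order. You are in the same seat for a moment, so look at the reactant, `C=[C:8]=[C:6](C)[NH:10][C:5](=[O:1])[CH3:9]`. An amide nitrogen, N10, carries an acetyl group on one side and an allene carbon, C6, on the other. The products are `[O:1]=[C:5]=[CH2:9]` and `[H]/[N:10]=[C:6](/C)[CH:8]=C`. What must happen between these pictures? H9 sits on the methyl carbon C9 in the reactant and on C8 in the product, so C9-H9 breaks and C8-H9 forms. The two products are separate molecules, so N10-C5 breaks. The reacting atoms H9, C9, C5, N10, C6 and C8 close a ring of six at the transition state.

How did the forecaster get from there to a barrier? The forecaster reasoned from related losses of the same small fragment from amides and esters and then argued for a discount. It thought that the central allene carbon would be a reactive place to put a hydrogen, helped by the lone pair on the neighbouring nitrogen. It expected the conjugation of the product to help as well, though it thought that the perpendicular pi bonds of the allene would postpone that help.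

And the geometry? The forecaster assumed that a hydrogen handed between two carbons in such a ring should sit near the middle. It expected the products to cost energy, so it guessed that H9 would lean toward C8. The amide bond, it reasoned, should be strongly stretched as the departing fragment pulls off. The forecaster concluded from these points that the transition state would be late.

The energies are electronic energies at B3LYP-D3/TZVP in the gas phase, each side as the set optimised it, each molecule on its own: the energies and the saddle point come from the RGD1 data set, which assigned the saddle point to this reaction with a trained classifier and reports no path followed from it at a DFT level. Ours are the bond orders (Wiberg, IAO basis) and the IAO charges, at B3LYP-D3(BJ)/def2-SVP on the set's geometries.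

Where is the hydrogen at the saddle point? The optimised structure has a C8-H9 distance of 1.27 Å at the transition state. On this distance, the forecast of 1.36 Å for C8-H9 came out 0.09 Å too long, which counts as a hit. The other side of the hydrogen shows a C9-H9 distance of 1.72 Å.

What about the amide bond? You find an N10-C5 distance of 1.59 Å. The forecast of 1.95 Å for N10-C5 came out 0.36 Å too long. The bond orders speak to the same bond: the bond order of C9-H9 at the transition state, 0.30, is smaller than that of N10-C5, 0.79.

How far has each bond come? For the two bonds to hydrogen, C8-H9 has made 62% of its change in bond order at the transition state, and C9-H9 has made 68% of its change in bond order. For the bond to nitrogen, N10-C5 has made 33% of its change in bond order. Across the set, the three forming and breaking bonds have made 54% of their change in bond order on average. As to the look of the saddle point, the blind forecast that the transition state would be late does not hold: the transition state is central.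

Now the energies. The two products come with a reaction energy that comes to 18.7 kcal/mol. For the way back there is a 52.6 kcal/mol reverse barrier above the separate products. How high is the forward climb? The calculation finds a barrier above the reactant that comes to 71.3 kcal/mol. Set against that number, the blind forecast of 41.0 kcal/mol for the barrier came out 30.3 kcal/mol too low.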